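Student: How close can someone come to the transition state of this ring closure when all they have is the drawn structures?

Let me take you through one such attempt and then through the calculation. The forecaster thought at once of a thermal cycloaddition that would join the two molecules into a four-membered ring. The reaction is `C/[CH:6]=[CH:3]/C.O=[C:5]=[CH2:7]>>C[CH:6]1[CH2:7][C:5](=O)[CH:3]1C`, and partner A is `C/[CH:6]=[CH:3]/C`, which bears C3 and C6, and partner B is `[CH2:7]=[C:5]=O`, which bears C5 and C7. Reading the drawing, two new bonds are needed: C3-C5 forms at the carbonyl carbon, and C6-C7 forms at the methylene end. The alkene bond C3-C6 drops to a single bond, and C7-C5 drops to a single bond as well. The four labelled carbons make up the new ring, and the oxygen stays on C5.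

The forecaster reasoned that the carbonyl carbon would be the electrophilic site and that the alkene should attack it at the outset. It reasoned that the alkene's pi electrons would overlap with an empty orbital at that carbon, so the bond made there should be the more developed one at the saddle point. The forecaster expected the other bond to remain very long, because the methylene carbon would take up its bonding role only as the cumulated system bends and reorganizes. For the height of the barrier, the forecaster argued that the two methyl groups should make the alkene somewhat more nucleophilic and that this would ease the climb. It reasoned that an unsubstituted partner of this kind should still react with more effort than a halogenated one. With one bond developed, the other hardly started and the ring still open, the forecaster judged that the transition state would be central overall.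

Now to the calculation, starting with geometry. The reacting atoms form a ring of four atoms at the saddle point, and the calculation gives C3-C5 at 1.74 Å and C6-C7 at 2.54 Å at the transition state. For scale, the finished ring has C3-C5 measuring 1.53 Å at the product end of the path and C6-C7 measuring 1.56 Å. The saddle point carries a single imaginary frequency of 407i cm-1.

How far has each bond come? A word on definitions is needed here: charges are IAO charges and bond orders are Wiberg bond orders in the IAO basis, at B3LYP-D3(BJ)/def2-SVP. By that count the calculation finds that C3-C5 has made 65% of its change in bond order at the transition state, while C6-C7 has made 31% of its change in bond order. Averaging is done for us too: on average the two forming bonds stand at 48% of their change in bond order. As for the course of the whole event, along the path the bonds change in one stage, and along the path C6-C7 lags behind C3-C5.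

Where do the electrons go? The calculation finds that partner A has given up 0.27 e of charge at the transition state. The frontier orbitals can be set beside this: the gap from the HOMO of partner B to the LUMO of partner A at B3LYP-D3(BJ)/def2-SVP, 7.4 eV, is larger than the gap from the HOMO of partner A to the LUMO of partner B at B3LYP-D3(BJ)/def2-SVP, 5.5 eV.

Only now do we need an energy, and its convention comes with it: the level is ωB97M-V/def2-TZVP//B3LYP-D3(BJ)/def2-SVP in the gas phase and the energies are given in electronic energy, unless something else is named; a barrier is counted from the separated molecules. The calculation gives a barrier of 28.8 kcal/mol in electronic energy above the separated molecules at ωB97M-V/def2-TZVP//B3LYP-D3(BJ)/def2-SVP in the gas phase. You may ask how much this depends on the functional; on this one geometry the barrier in electronic energy above the separated molecules in the gas phase comes to 23.5 kcal/mol at B3LYP-D3(BJ)/def2-SVP, 28.9 kcal/mol at M06-2X/def2-TZVP and 28.8 kcal/mol at ωB97M-V/def2-TZVP.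

That leaves the comparison, item by item. On the bond at the carbonyl carbon: the blind forecast of 1.85 Å for C3-C5 at the transition state came out 0.11 Å too long, which counts as a hit. On the bond at the methylene end: the forecast of 2.55 Å for C6-C7 came out 0.01 Å too long, which counts as a hit. On the position of the saddle point along the path: the blind forecast that the transition state would be central holds: the transition state is central. On the energy: the blind forecast of 26.0 kcal/mol for the barrier in electronic energy above the separated molecules at ωB97M-V/def2-TZVP//B3LYP-D3(BJ)/def2-SVP in the gas phase came out 2.8 kcal/mol too low.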